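At the reactant end of the path, before any bond has started to change, two separate molecules are present, and the whole step is drawn as `CC(=O)[C:6]#[N+:8][O-:1].CS(=O)(=O)[C:9](C)=[CH2:2]>>CC(=O)[C:6]1=[N:8][O:1][CH2:2][C@:9]1(C)S(C)(=O)=O`. As drawn, from left to right, this step is a 1,3-dipolar cycloaddition of a nitrile oxide to an alkene. The nitrile oxide is `CC(=O)[C:6]#[N+:8][O-:1]`. Its reacting chain runs through C6, N8 and O1: a carbon joined to nitrogen by a triple bond, and that nitrogen joined to oxygen by a single bond. As drawn, N8 carries a formal positive charge and O1 a formal negative charge. C6 bears no hydrogen. Its one other neighbour is the carbonyl carbon of an acetyl group, so a ketone carbonyl stands directly next to the reacting carbon.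

The alkene is `CS(=O)(=O)[C:9](C)=[CH2:2]`. Its double bond joins C9 to C2. C2 is a methylene end with two hydrogens and no other substituent. C9 bears no hydrogen: it carries a methyl group and a methylsulfonyl group, the latter attached through its sulfur atom. The two ends of the double bond are therefore different, one unsubstituted and the other disubstituted, and the sulfonyl group sits directly on a reacting atom.

The drawn product is `CC(=O)[C:6]1=[N:8][O:1][CH2:2][C@:9]1(C)S(C)(=O)=O`. Two bonds form, and no bond breaks as drawn. C6-C9 is a new bond between the carbon end of the nitrile oxide and the substituted alkene carbon. O1-C2 is a new bond between the oxygen end and the methylene carbon. C6-N8 drops to a double bond, and C9-C2 drops to a single bond. N8-O1 is drawn as a single bond on both sides. The formal charges of the nitrile oxide are absent from the product. The product holds a five-membered ring, which runs O1, C2, C9, C6, N8 and back to O1. The acetyl group stays on C6, outside the ring. C9 now has four neighbours, namely C6, C2, the methyl carbon and sulfur, and it is drawn with a defined configuration. C2 stands between O1 and C9 as a ring methylene. At the saddle point, the reacting atoms form a ring of five atoms.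

At B3LYP-D3(BJ)/def2-SVP in the gas phase: electronic energies, counted from the complex of the two partners; a bond's progress is the share made of its change in Wiberg bond order between the path's two ends. 17.6 kcal/mol up to the saddle point, -39.2 kcal/mol from end to end of the path. At the saddle point C6-C9 measures 2.21 Å (bond order 0.29) and O1-C2 measures 2.30 Å (bond order 0.24). 27%: so far, on the mean, the two forming bonds have come at the saddle point; over 1,461 steps of the class, computed alike, the median is 26%, and the middle eight tenths run from 21% to 31%: this step lies inside that span. Halved at the median of their reaction energies, -34.6 kcal/mol, these steps show a median of 24% at the saddle points of the more downhill half and of 29% in the other half: in this class the bonds have come less far at the saddle points of the more downhill steps; this step is of the more downhill half. Beside two other classes computed alike, from the most downhill on, each with its median reaction energy and the median of how far the bonds have come at its saddle points: this step's own class, 1,461 steps: -34.6 kcal/mol, 26%; 2,117 steps of the kind a Claisen-type [3,3]-sigmatropic rearrangement of an allyl vinyl or allyl aryl ether, sulfide or amine: -16.3 kcal/mol, 44%; 508 steps of the kind a [1,5]-sigmatropic hydrogen shift: -3.4 kcal/mol, 49%. Eight of ten or more of the steps of this step's class keep within 5 points of its median; allow for as much on a next step of the class; less far the more downhill that next step is. At the more reliable ωB97M-V/def2-TZVP the median reaction energy for this step's class would be about -45 kcal/mol in place of -34.6 kcal/mol.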